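Reading the groups off the drawing: in `COC(=O)[c:6]1c(=O)o[cH:7][cH:1][cH:9]1` the methyl ester group sits on C6, with the ring carbonyl carbon on one side of it and C9 on the other, while C7 carries one hydrogen and is bonded to the ring oxygen and to C1. In `C/[CH:2]=[CH:3]/Br` C2 carries a methyl group and C3 a bromine, each alkene carbon also has one hydrogen, and the methyl group and bromine are drawn trans across C2-C3. The product is `COC(=O)[C@@:6]12C(=O)O[C@@H:7]([CH:1]=[CH:9]1)[C@H:3](Br)[C@H:2]2C`. The step drawn here, read from left to right, is a Diels-Alder reaction of a 2-pyrone with an alkene.

The pyrone is a ring of six atoms, five carbons and one oxygen; the other reactant is an open chain of three carbons. Two bonds form, C6-C2 and C7-C3, and the drawing shows no bond lost outright. C6-C9 drops to a single bond, C1-C7 drops to a single bond, C2-C3 drops to a single bond, and C9-C1 rises to a double bond. The new bond at C6 joins the ester-bearing carbon to the methyl-bearing carbon. The new bond at C7 joins the carbon next to the ring oxygen to the bromine-bearing carbon. In the product C6 has four carbon neighbours: the ester carbon, the ring carbonyl carbon, C9 and C2. C6 and C7 are the bridgeheads of a bicycle, linked by three bridges of two atoms each: C9 and C1, the carbonyl carbon and the ring oxygen, and C2 and C3. The drawing specifies the configuration at all four of C6, C7, C2 and C3.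

Reaction energies are differences between the separate, relaxed molecules of the two sides; all energies are electronic energies in the gas phase; the two levels differ in how the energy is computed, not in the structures: the geometries are those of B3LYP-D3(BJ)/def2-SVP. The reaction energy of this step is -26.3 kcal/mol at B3LYP-D3(BJ)/def2-SVP, -31.9 kcal/mol at ωB97M-V/def2-TZVP, a shift of -5.6 kcal/mol. In this class, with 317 steps counted, the median shift is -5.2 kcal/mol, with eight of ten between -6.4 kcal/mol and -4.2 kcal/mol; this step, one of those counted, lies inside that span. On a further step of the class, the class's rule gives that step's reaction energy at ωB97M-V/def2-TZVP as the one at B3LYP-D3(BJ)/def2-SVP less 5.2 kcal/mol; 1.2 kcal/mol is the margin (how far that span reaches from its median); the margin is on the shift between the two levels alone, not on how accurate either level is. For this step the rule yields -26.3 kcal/mol less 5.2 kcal/mol, that is -31.5 kcal/mol; the value computed at ωB97M-V/def2-TZVP is -31.9 kcal/mol, a gap of 0.4 kcal/mol, inside the margin.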